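A: Read the two structures as drawn. The hydroxy member is `O[c:7]1[cH:4]cc[nH:9]1`, the hydrogen member `c1c[nH:9][cH:7][cH:4]1`. In both, C7 stands between the ring nitrogen N9 and C4, and C4 carries H4.

B: And the step?

A: H4 moves to the neighbouring carbon. C7-H4 forms and C4-H4 breaks, and the three reacting atoms make a ring of three at the transition state. For the hydroxy member the whole change is `O[c:7]1[cH:4]cc[nH:9]1>>O[C@@H:7]1[C-:4]=C[CH+][NH:9]1`.

B: Where does the varied group sit?

A: On C7, the atom that receives H4. One member has a hydroxy group there, the other a hydrogen.

B: What would one expect from that alone?

A: The forecaster reasoned that opening up the ring's delocalisation and forcing the three-centre arrangement would cost the same in both members. It reasoned that the oxygen lone pairs could push into the framework around C7 as that carbon turns tetrahedral. The forecaster thought that the hydroxy group would help the tetrahedral part of the path more than it helps the reactant. The hydroxy barrier should then be the lower one. The gap was expected to stay limited, since the forecaster judged the group to be out of direct conjugation with C4 in the product.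

B: Then the energies. On what footing?

A: For the convention, what follows is electronic energy at ωB97M-V/def2-TZVP on geometries from B3LYP-D3(BJ)/def2-SVP in the gas phase wherever nothing else is named, with each barrier counted from the minimum at the reactant end of the path. At this level of theory, the barrier of the hydroxy member lies 2.3 kcal/mol below that of the hydrogen member.

B: And the direction that was guessed?

A: On the direction, the forecast that the hydroxy member would have the lower barrier holds: the barrier for the hydroxy member, 71.2 kcal/mol, is lower than that for the hydrogen member, 73.5 kcal/mol. On the size, the forecast of 4.0 kcal/mol for the gap by which the hydroxy member would lie below the other came out 1.7 kcal/mol too large, which counts as a hit.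

B: Where does each step end?

A: At this level, the reaction energy between the minima at the two ends of the path at ωB97M-V/def2-TZVP for the hydrogen member, 64.1 kcal/mol, and that for the hydroxy member, 64.3 kcal/mol, are about the same.

B: Now the transition states. The group stands on C7. I would ask about C7-H4.

A: The calculation finds that the two members are about the same in the C7-H4 distance and the synchronicity, all at the transition state.

B: Then C4-H4.

A: There the calculation gives a difference: C4-H4 at the transition state of the hydroxy member, 1.51 Å, is longer than that bond at the transition state of the hydrogen member, 1.43 Å.

B: How far have the bonds come in bond order?

A: A word on terms: the bond orders are of Wiberg's kind, in the IAO basis, at B3LYP-D3(BJ)/def2-SVP. By that count the transition state is late in both members. For the hydrogen member, on average the two forming and breaking bonds stand at 65% of their change in bond order at the transition state of the hydrogen member, and at the transition state of the hydrogen member, C4-H4 and C7-H4 are about equally far along. For the hydroxy member, on average the two forming and breaking bonds stand at 70% of their change in bond order at the transition state of the hydroxy member, and at the transition state of the hydroxy member, C4-H4 and C7-H4 are about equally far along.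

B: Which distance comes with the lower barrier in this pair?

A: In this pair the lower barrier in electronic energy above the minimum at the reactant end of the path at ωB97M-V/def2-TZVP//B3LYP-D3(BJ)/def2-SVP in the gas phase goes with the longer C4-H4 distance at the transition state.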